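Let us put the step on the board and take our time with it: `C[Si](C)(C)[C:1]([CH:6]=[CH2:7])=[CH2:2].N#C/[CH:8]=[CH:5]/Cl>>C[Si](C)(C)[C:1]1=[CH:6][CH2:7][C@H:8](C#N)[C@@H:5](Cl)[CH2:2]1`. We have two bonds to make, C7-C8 and C2-C5. Around them the drawing rearranges: C1-C2 drops to a single bond, C7-C6 drops to a single bond, C8-C5 drops to a single bond, and C6-C1 rises to a double bond. C8 carries the cyano group, C5 carries the chlorine, and C1 carries the trimethylsilyl group. The new ring runs through C1, C2, C5, C8, C7 and C6, which makes six atoms.

The step drawn here, read from left to right, is a Diels-Alder reaction.

At the transition state the reacting atoms form a ring of six atoms, and its shape is endo, with the cyano group as the reference group.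

Now the question for the whiteboard. This one saddle point carries several barriers, each correct for its own kind of energy. How high is it above the separated molecules, which number do we mean when we say "the barrier", and how far apart do the kinds of energy stand?

We need a convention before we write any figure down: the level is ωB97M-V/def2-TZVP//B3LYP-D3(BJ)/def2-SVP in the gas phase, the energies are given in electronic energy and a barrier is counted from the separated molecules, unless something else is named. The calculation gives a barrier of 17.0 kcal/mol in electronic energy above the separated molecules at ωB97M-V/def2-TZVP//B3LYP-D3(BJ)/def2-SVP in the gas phase for this saddle point.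

What happens when we bring in the zero-point term? We write down a barrier of 18.8 kcal/mol in electronic energy with zero-point energy above the separated molecules at ωB97M-V/def2-TZVP//B3LYP-D3(BJ)/def2-SVP in the gas phase. As a shift, at B3LYP-D3(BJ)/def2-SVP in the gas phase, electronic energy with zero-point energy in place of electronic energy raises the barrier, counted from the separated molecules, by 1.8 kcal/mol.

Enthalpy is the next kind on our list, and here we have a barrier of 18.0 kcal/mol in enthalpy above the separated molecules at ωB97M-V/def2-TZVP//B3LYP-D3(BJ)/def2-SVP in the gas phase. Taken as a shift, at B3LYP-D3(BJ)/def2-SVP in the gas phase, enthalpy in place of electronic energy moves the barrier, counted from the separated molecules, by 1.0 kcal/mol: the two values count as about the same.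

And free energy? The harmonic treatment yields a barrier of 32.3 kcal/mol in free energy (harmonic, 1 atm) above the separated molecules at ωB97M-V/def2-TZVP//B3LYP-D3(BJ)/def2-SVP in the gas phase. Seen as a shift, at B3LYP-D3(BJ)/def2-SVP in the gas phase, free energy (harmonic, 1 atm) in place of electronic energy raises the barrier, counted from the separated molecules, by 15.3 kcal/mol.

What about the low modes? Treating them after Grimme, we arrive at a barrier of 33.1 kcal/mol in free energy (low modes after Grimme, 1 atm) above the separated molecules at ωB97M-V/def2-TZVP//B3LYP-D3(BJ)/def2-SVP in the gas phase. Once again as a shift, at B3LYP-D3(BJ)/def2-SVP in the gas phase, free energy (low modes after Grimme, 1 atm) in place of electronic energy raises the barrier, counted from the separated molecules, by 16.1 kcal/mol.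

One choice remains on the board. A standard state for dissolved molecules fixes the reference concentration at which the free energy of each molecule is counted.

With that reference the harmonic treatment yields a barrier of 30.4 kcal/mol in free energy (harmonic, 1 M) above the separated molecules at ωB97M-V/def2-TZVP//B3LYP-D3(BJ)/def2-SVP in the gas phase. Its shift we note as well: at B3LYP-D3(BJ)/def2-SVP in the gas phase, free energy (harmonic, 1 M) in place of electronic energy raises the barrier, counted from the separated molecules, by 13.4 kcal/mol.

Going back to the low modes after Grimme, we reach a barrier of 31.2 kcal/mol in free energy (low modes after Grimme, 1 M) above the separated molecules at ωB97M-V/def2-TZVP//B3LYP-D3(BJ)/def2-SVP in the gas phase. The matching shift closes this list: at B3LYP-D3(BJ)/def2-SVP in the gas phase, free energy (low modes after Grimme, 1 M) in place of electronic energy raises the barrier, counted from the separated molecules, by 14.2 kcal/mol.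

Where does the step lead?

We get a reaction energy that comes to -39.0 kcal/mol in electronic energy between the minima at the two ends of the path at B3LYP-D3(BJ)/def2-SVP in the gas phase.

We write a reaction energy that comes to -43.8 kcal/mol in electronic energy between the minima at the two ends of the path at ωB97M-V/def2-TZVP//B3LYP-D3(BJ)/def2-SVP in the gas phase.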